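`c1ccccc1-c1ncccc1[CH:5]=[O:4].[C:1]([OH:11])([C@@H]1CCC[N:9]1/[CH:6]=[CH:3]/C)=O`

The forecaster could see the drawn structures and the bonds that change, and it could see no number from the calculation. As a synthetic chemist I want two things from this result: the height of the barrier and the place of H11 between O11 and O4.

Here is the step as drawn: `c1ccccc1-c1ncccc1[CH:5]=[O:4].[C:1]([OH:11])([C@@H]1CCC[N:9]1/[CH:6]=[CH:3]/C)=O>>n1cccc(c1-c1ccccc1)[C@H:5]([C@H:3](C)/[CH:6]=[N+:9]1/[C@H]([C:1](=O)[O-:11])CCC1)[OH:4]`.

As drawn, the step is an addition of a proline enamine to an aldehyde.

The aldehyde carbon C5 is attached to the pyridine ring, next to the ring carbon that bears the phenyl group, and O4 is its oxygen. In the enamine, C3 carries the methyl group and is double-bonded to C6, and C6 is bonded to the ring nitrogen N9 of the proline unit. O11 is the hydroxyl oxygen of the acid group on C1, and H11 is its hydrogen. Two bonds form, C5-C3 and O4-H11, and one breaks, H11-O11. In the product, C6-C3 and O4-C5 have dropped to single bonds, C6 and N9 are joined by a double bond with a positive charge on N9, and O11 belongs to a carboxylate.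

The forecaster reasoned that C3 would add to C5 and that the acid would hand H11 to O4 in the same event. It argued that a bare alkoxide next to an iminium would be very costly in the gas phase, so the proton should move as soon as O4 took on negative charge. It reasoned that the pyridine ring would make the aldehyde a good electrophile. The forecaster assumed that the cost of association was largely paid in the bound partners. The barrier should then reflect mostly electronic reorganisation and some lost freedom as the ring of reacting atoms tightens. The forecaster thought that carbon-carbon bond formation would drive the proton shift. It reasoned that the developing alkoxide would be a stronger base than the acid's carboxylate. It expected the proton between O11 and O4 and slightly nearer O4.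

Energies and geometries were taken from OrbMol v2, a neural network potential.

Barriers count from the complex of both partners, in gas-phase free energy (298 K, 1 atm, low modes treated after Grimme).

The calculation gives this step a 16.9 kcal/mol barrier. The blind guess of 13.0 kcal/mol for the barrier lies 3.9 kcal/mol under the calculated value. Next to it stands a 6.4 kcal/mol reaction energy from the first minimum to the last. Only one starting arrangement and conformer of the partners was followed.

Now the saddle point itself. GFN2-xTB provided the bond orders, of Wiberg's kind. The new carbon-carbon bond appears with a C5-C3 length of 1.57 Å at the product end of the path and a C5-C3 distance of 1.88 Å at the saddle point, and the saddle point has C5-C3 with a bond order of 0.51. The enamine part shows C6-C3 with a bond order of 1.29 and N9-C6 with a bond order of 1.46. The aldehyde and acid groups show O4-C5 with a bond order of 1.33 and O11-C1 with a bond order of 1.29. The two bonds to H11 carry O4-H11 with a bond order of 0.27 and H11-O11 with a bond order of 0.55.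

On the side of the aldehyde oxygen, the optimised structures have O4-H11 measuring 0.98 Å at the end of the path and an O4-H11 distance of 1.34 Å at the saddle. The guess of 1.19 Å for O4-H11 is 0.15 Å shorter than the calculated value. On the side of the acid oxygen, the structures have an H11-O11 distance of 0.98 Å at the path's reactant end and an H11-O11 distance of 1.10 Å in the transition state. The guess of 1.24 Å for H11-O11 is 0.14 Å longer than the calculated value. The potential approximates ωB97M-V in def2-TZVPD. The energy of the saddle point was lowered by three tenths of a kcal/mol, a shift fitted to DFT on related steps.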